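`Fc1cc(F)cc([C:3]([S:4][CH2:6][CH:9]=[CH2:7])=[CH2:2])c1`

The one substituent on the reacting atoms is a difluorophenyl group on C3, with both fluorine atoms meta to the point of attachment. The reaction as drawn is `Fc1cc(F)cc([C:3]([S:4][CH2:6][CH:9]=[CH2:7])=[CH2:2])c1>>Fc1cc(F)cc([C:3](=[S:4])[CH2:2][CH2:7][CH:9]=[CH2:6])c1`. In the reactant, C3 is the carbon of a vinyl sulfide: it bears the aryl group, a double bond to the terminal methylene C2 and a single bond to S4. S4 carries an allyl group, in which the methylene C6 is bonded to sulfur, C9 is the inner methine carbon and C7 is the terminal methylene. Read along the chain, the six reacting atoms run C2, C3, S4, C6, C9, C7, and sulfur is the one heteroatom among them. The double bonds are C2-C3 at one end and C9-C7 at the other, and the middle link is S4-C6. The two ends of the chain are C2 and C7, so a bond between them joins the two terminal methylene carbons of the reactant.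

On the product side, C2-C7 forms and S4-C6 breaks, so the allyl unit is bonded to C2 through C7, its other end. C6, once attached to sulfur, is the terminal methylene of the product's double bond. C3 keeps the difluorophenyl group and is the carbon of a thioketone. No atom is gained or lost, and the product is an isomer of the reactant. At the saddle point of the calculation, the reacting atoms form a ring of six atoms with the shape of a boat.

Each number in a solvent rests on single points at the gas-phase geometries, in electronic energy at B3LYP-D3(BJ)/def2-SVP, and is set against the gas phase; the barrier is counted from the minimum at the reactant end of the path; up to 0.5 kcal/mol counts as about the same. The calculation finds a barrier of 22.4 kcal/mol in the gas phase for this step. For acetonitrile, the conductor-like model lowers the barrier by 1.5 kcal/mol; SMD lowers it by 1.9 kcal/mol. For toluene, the conductor-like model lowers the barrier by 0.7 kcal/mol; SMD lowers it by 1.1 kcal/mol. In the conductor-like model the barrier comes out 0.8 kcal/mol lower in acetonitrile than in toluene. The charges are IAO charges. The labelled atoms as drawn are C2, C3, S4, C6, C7 and C9: C2-C7 forms, S4-C6 breaks, C3-S4 and C6-C9 each rise to a double bond, and C2-C3 and C9-C7 each drop to a single bond. Signs aside, the labelled atoms bear 0.17 e less charge at the transition state than at the reactant end of the path. Take 100 steps computed alike whose labelled atoms bear over 0.10 e less charge, signs aside, at the transition state: acetonitrile in the conductor-like model lowers the barrier in 31 of them, leaves it about the same in 36 and raises it in 33; this step is among the 31 with the lower barrier; in SMD acetonitrile lowers this step's barrier. With the geometries unchanged, a better level, ωB97M-V/def2-TZVP, gives this step a gas-phase barrier of 30.2 kcal/mol.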